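`[CH2:1]=[NH+:3][CH2-:7].CCO[C:5](C)=[CH2:4]`

Student: Which bonds change in this step, and how high is its barrier?

Tutor: Start from the ring of five reacting atoms at the saddle point, C1, N3, C7, C5 and C4, and from the reaction as drawn: `[CH2:1]=[NH+:3][CH2-:7].CCO[C:5](C)=[CH2:4]>>CCO[C@:5]1(C)[CH2:7][NH:3][CH2:1][CH2:4]1`. As drawn, from left to right, this step is a 1,3-dipolar cycloaddition of an azomethine ylide to an alkene. The azomethine ylide `[CH2:1]=[NH+:3][CH2-:7]` is a chain of three heavy atoms: C1 is a methylene end doubly bonded to N3, N3 bears a hydrogen and the positive charge, and C7 is a methylene end bearing the negative charge. In the alkene `[CH2:4]=[C:5](C)OCC`, C4 is a bare methylene end, and C5 bears a methyl group and an ethoxy group. Two bonds form, C1-C4 and C7-C5, while C1-N3 and C4-C5 each drop to a single bond. In the product `CCO[C@@:5]1(C)[CH2:4][CH2:1][NH:3][CH2:7]1`, both new bonds lie in a new saturated ring, N3 is a neutral amine nitrogen, and C5 is a quaternary centre. B3LYP-D3(BJ)/def2-SVP, gas phase, for energies, geometries and harmonic frequencies alike; in this class two molecules meet at the saddle point, and both barriers count from the separated molecules. The transition state computed for this step is the exo one. Endo and exo go by the alkene's methyl group here, and not by its ether group. No vibration is ever at rest; what all of them keep at absolute zero is the zero-point energy, and its change enters the barrier. For this step the calculation gives 6.8 kcal/mol in electronic energy and 8.2 kcal/mol with zero-point energy: its correction is +1.4 kcal/mol. 62 of this class's steps give a median correction of +1.6 kcal/mol; their middle four fifths span +1.2 kcal/mol to +1.8 kcal/mol; the step told here lies inside that range. On a further step of the class add 1.6 kcal/mol to the electronic barrier and keep a margin of 0.4 kcal/mol: that held in at least four of five counted steps. On this step the rule predicts 8.4 kcal/mol, the calculation finds 8.2 kcal/mol, 0.2 kcal/mol away, inside the margin.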